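Student: How near can somebody come to the barrier and the saddle-point geometry of this cyano shift when only the drawn structures are at hand?

Tutor: Let us begin with what the forecaster could see. It had the two drawn structures, the list of bonds that change, the level of theory and the medium. It saw no number of the calculation. The reactant is `C[N:5]([C:3]#N)[C:7](O)=[C:1](C)C` and the product is `C/[N:5]=[C:7](\O)[C:1](C)(C)[C:3]#N`. In the reactant the cyano carbon C3 sits on N5, and C7, which carries the hydroxyl group, is doubly bonded to C1, the carbon with two methyl groups. In the product C3 sits on C1. Between the two pictures N5-C3 breaks and C1-C3 forms. C1-C7 drops to a single bond, and C7-N5 rises to a double bond. The reacting atoms C3, N5, C7 and C1 make a ring of four atoms at the transition state.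

Now the reasoning. The forecaster pictured the transition state as something like an ion pair. It reasoned that a cyano group carries negative charge well and should therefore come off readily. The forecaster thought that the remaining fragment would be a cation spread over N5, C7 and C1, and that the hydroxyl oxygen, the nitrogen lone pair and the two methyl groups on C1 would stabilise it. That stabilisation was expected to bring the barrier below that of a plain alkyl shift of the same kind. The forecaster argued that charge separation with no solvent to help should still be costly. On geometry, the forecaster pictured C3 roughly between N5 and C1, with both distances expected to lie above their bonded values. It reasoned that C1-C3 should be the longer of the two because the carbon partner is larger and that bond would be less advanced. The forecaster judged the arrangement to be neither reactant-like nor product-like and guessed a central transition state.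

Next, the calculation, geometry before energy. The saddle point shows lengths of 1.46 Å for N5-C3 and 1.92 Å for C1-C3 at the transition state. A word on terms: bond orders are Wiberg bond orders in the IAO basis and charges are IAO charges, at B3LYP-D3(BJ)/def2-SVP on the data set's geometries. The breaking and forming bonds carry a bond order of 0.89 for N5-C3 at the transition state and a bond order of 0.47 for C1-C3. On how much each has changed: N5-C3 has made 17% of its change in bond order, and C1-C3 has made 45% of its change in bond order. By this measure the guess that C1-C3 would be the less advanced bond does not hold. For the pair: on average the two forming and breaking bonds stand at 31% of their change in bond order. The other two bonds of the ring show a bond order of 1.14 for C1-C7 and a bond order of 1.38 for C7-N5. The charges come to 0.14 e on C3, -0.10 e on C1 and -0.13 e on N5. With N5-C3 still largely intact and both C1 and N5 negative, the forecaster's picture of an ion pair does not hold.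

For the energies a convention is needed: barriers are counted from the reactant as the data set optimised it on its own; unless something else is named they are given in electronic energy, in the gas phase, at B3LYP-D3/TZVP. The RGD1 data set reports no path followed from this saddle point at a DFT level; it assigned the saddle point to this reaction with a trained classifier; the energies, at B3LYP-D3/TZVP, are the set's own, and the bond orders and charges are ours, at B3LYP-D3(BJ)/def2-SVP on the set's geometries. The data set lists this step in the opposite direction: the side told here as the reactant is the one that it lists as the product, and the barrier told here is counted from the data set's own energies of the saddle point and of that side. The calculation gives a 51.9 kcal/mol barrier in electronic energy at B3LYP-D3/TZVP in the gas phase (above the reactant as the data set optimised it on its own). Between the two sides it gives a reaction energy in electronic energy at B3LYP-D3/TZVP in the gas phase (between the molecules of the two sides, each as the data set optimised it on its own) that comes to -15.2 kcal/mol. For the way back it gives a reverse barrier in electronic energy at B3LYP-D3/TZVP in the gas phase (above the product as the data set optimised it on its own) that comes to 67.1 kcal/mol.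

Now the verdicts, item by item. On the height of the barrier: the blind forecast of 32.0 kcal/mol for the barrier in electronic energy at B3LYP-D3/TZVP in the gas phase (above the reactant as the data set optimised it on its own) came out 19.9 kcal/mol too low. On the breaking bond: the blind forecast of 2.05 Å for N5-C3 at the transition state came out 0.59 Å too long. On the forming bond: the forecast of 2.25 Å for C1-C3 came out 0.33 Å too long. On the position of the transition state: the blind forecast that the transition state would be central does not hold: the transition state is early.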